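Look at the reactant, `C[C@H:3](O)[N+:9]([O-:5])=[CH2:2]`, and read off what sits where. N9 carries a formal positive charge and has three neighbours: the oxide oxygen O5, the terminal methylene carbon C2, drawn with a double bond to N9, and the carbon C3. C3 itself bears a methyl group, a hydroxyl group and one hydrogen. Now look at the product, `C[CH:3](O)[CH2:2][N:9]=[O:5]`. What has to change? C3-N9 breaks and C3-C2 forms. In the drawings C2-N9 drops to a single bond, and N9-O5 rises to a double bond. The carbon C3, with its methyl and hydroxyl groups, sits on N9 in the reactant and on C2 in the product. The reacting atoms C3, N9 and C2 form a ring of three atoms at the transition state.

What would you guess from the structures alone? A forecaster who saw only the drawings reasoned that a shift of this kind across a three-membered arrangement is electronically unfavourable. It reasoned that the methyl and hydroxyl groups on C3 should stabilise radical or cationic character there, and that this should bring the barrier down somewhat. The forecaster judged that the product should give no thermodynamic help, so it expected the barrier to stay high. For the geometry, the forecaster pictured C3 stretched well away from N9 while remaining distant from C2. It expected the new contact to be the longer of the two. The forecaster argued that the distance between C3 and C2 in the reactant should be close to its value at the saddle point. It concluded that the breaking bond would be further along than the forming one at the saddle point.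

The energies are electronic energies at B3LYP-D3/TZVP in the gas phase, each side as the set optimised it: the energies and the saddle point come from the RGD1 data set, which assigned the saddle point to this reaction with a trained classifier and reports no path followed from it at a DFT level. Ours are the bond orders (Wiberg, IAO basis) and the IAO charges, at B3LYP-D3(BJ)/def2-SVP on the set's geometries.

How long are the two bonds at the saddle point? The optimised structure has lengths of 2.36 Å for C3-C2 and 2.17 Å for C3-N9 at the transition state. For the forming contact, the forecast of 2.40 Å for C3-C2 was 0.04 Å too long, which counts as a hit. The forecast of 2.15 Å for C3-N9 was 0.02 Å too short, which counts as a hit.

How far has each bond come? In the calculation you find a bond order of 0.24 for C3-N9 and a bond order of 0.29 for C3-C2. On the two changing bonds: the forecast that C3-N9 would be further along than C3-C2 at the transition state holds: C3-N9 is further along than C3-C2 at the transition state; by the shares of their change, 73% for C3-N9 and 30% for C3-C2. And where does the saddle point stand between the two sides? Here on average the two forming and breaking bonds stand at 51% of their change in bond order, and the transition state is central.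

How high is the climb? The computed energies give a 51.4 kcal/mol barrier above the reactant. As to that height, the blind forecast of 60.0 kcal/mol for the barrier was 8.6 kcal/mol too high. Comparing the two sides, you get a reaction energy that comes to 10.1 kcal/mol. For the way back there is a reverse barrier above the product that comes to 41.3 kcal/mol.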